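The forecaster could see the two drawn reactants, the drawn product, the list of bonds that change and the shape asked for. It could see no energy, no distance and no bond order from any calculation.

What do the structures show? The reaction is `Cl[C:2]([CH:7]=[CH2:9])=[CH2:4].O=C[C:8](Cl)=[CH2:5]>>O=C[C@@:8]1(Cl)[CH2:9][CH:7]=[C:2](Cl)[CH2:4][CH2:5]1`. Here partner A is `[CH2:9]=[CH:7][C:2](=[CH2:4])Cl`, which bears C2, C4, C7 and C9, and partner B is `[CH2:5]=[C:8](Cl)C=O`, which bears C5 and C8. C2 carries a chlorine atom, and C4 and C9 are the two methylene ends of partner A. C8 carries a chlorine atom and the aldehyde group, and C5 is the methylene end of partner B. C9-C8 forms and C4-C5 forms, so a six-membered ring closes in the product. The reacting atoms make a ring of six at the transition state, in the endo arrangement, with the aldehyde carbonyl group s-cis to the C5-C8 double bond.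

Which of the new bonds would be the shorter one at the saddle point? The forecaster reasoned that the empty orbital of partner B weighs most on C5. It reasoned that the filled orbital of partner A weighs most on C4, the end next to the chlorine-bearing carbon. C4-C5 was therefore expected to be the shorter contact, and C9-C8 was expected to be the longer one, since the forecaster thought a bond to the substituted C8 would be harder to make.

How high would the barrier be? The forecaster argued that the aldehyde group and the chlorine atom on C8 should ease the reaction. It thought that the quaternary carbon in the making and the endo arrangement would add something to the climb, and that the chlorine atom on partner A would help only weakly.

Where along the path would the saddle point sit? The forecaster judged that bond forming would be partial there, with only one of the two bonds substantially advanced, and it concluded that the transition state would be early.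

Now the optimised saddle point, bond by bond. It has a C4-C5 distance of 2.01 Å at the transition state. On this contact, the forecast of 2.12 Å for C4-C5 is 0.11 Å longer than the calculated value and counts as a hit.

The other contact shows a C9-C8 distance of 2.76 Å. The forecast of 2.62 Å for C9-C8 is 0.14 Å shorter than the calculated value and counts as a hit.

How high is the climb? A word on conventions comes in here: unless something else is named, an energy here is an electronic energy at ωB97M-V/def2-TZVP on geometries from B3LYP-D3(BJ)/def2-SVP in the gas phase, and a barrier is counted from the separated molecules. The calculation finds a 15.5 kcal/mol barrier in electronic energy above the separated molecules at ωB97M-V/def2-TZVP//B3LYP-D3(BJ)/def2-SVP in the gas phase. For this energy, the blind forecast of 17.0 kcal/mol for the barrier in electronic energy above the separated molecules at ωB97M-V/def2-TZVP//B3LYP-D3(BJ)/def2-SVP in the gas phase lies 1.5 kcal/mol over the calculated value and counts as a hit.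

How far have the bonds come at the top? In what follows, by bond order is meant the Wiberg bond order in the IAO basis, by charge the IAO charge, at B3LYP-D3(BJ)/def2-SVP. Computed for the two new bonds, C4-C5 stands at 49% of its change in bond order at the transition state, and C9-C8 stands at 16% of its change in bond order. Over both, the two forming bonds have made 32% of their change in bond order on average. As to the position on the path, the blind forecast that the transition state would be early holds: the transition state is early.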